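`N[c:4]1[c:9](O)[cH:8][nH][c:6]1O`

Of the four reacting carbons, C6 bears a hydroxyl group and stands next to the ring nitrogen, C4 bears an amino group, C9 bears another hydroxyl group, and C8 bears a hydrogen and stands next to the ring nitrogen on its other side: `N[c:4]1[c:9](O)[cH:8][nH][c:6]1O>>N[C:4]1=[C:9](O)[CH:8]2N[C:6]12O`. A carbon-carbon bond forms, an aromatic carbon-carbon bond becomes a double bond, two aromatic carbon-carbon bonds become single bonds and two aromatic carbon-nitrogen bonds become single bonds: this step and the other members of its class, steps that start from one molecule, taken from two public data sets and computed anew, share this pattern of bonds. Membership goes by the changing bonds and by which of them share an atom, not by what else the molecule bears; the largest member has 9 non-hydrogen atoms. The reactant is a pyrrole, a five-membered aromatic ring of four carbons and one nitrogen, and the nitrogen carries a hydrogen. The ring runs from C4 to C9, on to C8, through the nitrogen to C6 and back to C4. C6 and C8 share the nitrogen as a common neighbour and have no bond between them. In the step, C6-C8 forms across the ring. C6-C4 drops to a single bond, C9-C8 drops to a single bond, and C9-C4 rises to a double bond. The product `N[C:4]1=[C:9](O)[CH:8]2N[C:6]12O` is bicyclic, with two new rings that share C6-C8: a four-membered carbon ring of C4, C9, C8 and C6, and a three-membered ring of C6, C8 and the nitrogen. C6 now has four single bonds, to the hydroxyl oxygen, the nitrogen, C4 and C8. C8 bears its hydrogen beside its bonds to the nitrogen, C6 and C9, and the double bond joins the amino-bearing C4 to the hydroxyl-bearing C9. The two barriers are taken from the minimum at the reactant end of the path; one level serves throughout, B3LYP-D3(BJ)/def2-SVP, for geometries and harmonic frequencies too; free energies are for an ideal gas at 1 atm, 298.15 K; in this class one molecule passes through the saddle point. Three terms lead from the electronic barrier to the free energy of activation: zero-point energy, thermal enthalpy, and minus the temperature times the entropy, each as a change. This step has an electronic barrier of 86.8 kcal/mol; in free energy it stands at 85.0 kcal/mol: a correction of -1.8 kcal/mol. 58 of this class's steps give a median correction of -1.8 kcal/mol; their middle four fifths span -2.8 kcal/mol to -0.9 kcal/mol; the step told here lies inside that range. The rule to carry over: electronic barrier less 1.8 kcal/mol gives the barrier in free energy, within 1.0 kcal/mol for at least four in five counted steps. Here: 85.0 kcal/mol with the median correction, 85.0 kcal/mol by the calculation: 0.0 kcal/mol apart, inside the margin.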